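The bonds at stake in `COC[C@]1(C)C[C@@H:4]2[CH:6]=[CH:8][C@H:1]1[N:9]=[N:3]2>>COC[C@]1(C)C[CH:4]=[CH:6][CH:8]=[CH:1]1.[N:3]#[N:9]` are C4-N3 and N9-C1: both break, and no two atoms that were apart become bonded. The reactant is a single molecule built on a six-membered carbon ring. Going round that ring, one meets C1, C8, C6, C4, a methylene carbon and a quaternary carbon, with a double bond between C6 and C8. N3 is joined to C4, N9 is joined to C1, and N3 and N9 share a double bond, which links C1 and C4 through a two-nitrogen bridge. C1 and C4 each carry one hydrogen. The quaternary carbon, a neighbour of C1, bears a methyl group and a methoxymethyl group. The methylene carbon is the neighbour of C4. Once released, N3-N9 rises to a triple bond and leaves as dinitrogen, a molecule of its own. In the carbon ring, C4-C6 rises to a double bond, C1-C8 rises to a double bond, and C8-C6 drops to a single bond. C1 and C4 now each bear one hydrogen and no nitrogen. The numbers of 37 reactions of our own computing, each, as drawn, a retro-Diels-Alder loss of dinitrogen from the bridged adduct of an azine and an alkene or allene, stand together on a card (a summary in numbers, counted over reactions of one class) of this reaction's class; they all start from the adduct of 3-methyl-1,2,4,5-tetrazine, pyridazine or a 1,2,4-triazine, and ethene, a monosubstituted alkene, an (E)-1,2-disubstituted alkene, a 1,1-disubstituted alkene or a cyclopropene; they have 9 to 12 non-hydrogen atoms in all. Energies are electronic energies at ωB97M-V/def2-TZVP//B3LYP-D3(BJ)/def2-SVP in the gas phase; a barrier counts from the minimum at the reactant end of the path. With 10.0 kcal/mol as their median, eight of ten of the card's barriers fall between 8.8 kcal/mol and 11.4 kcal/mol. The card's test on itself: each member is left out in turn and given the median of the others; the mean absolute error is 0.8 kcal/mol, and 92% of the estimates lie within two kcal/mol. The other members' median gives this reaction 10.0 kcal/mol. The calculation on this reaction itself puts the barrier at 9.6 kcal/mol. This reaction's barrier falls inside the span of eight of ten of the card's barriers. The estimate stands 0.4 kcal/mol too high, which is smaller than the 0.8 kcal/mol that the card errs by on the mean. Of the two breaking bonds the card counts, in each reaction, the shorter and the longer; at the saddle point, one breaking bond spans 1.79 Å to 1.82 Å (C4-N3, set beside the card's shorter ones; the two are equally long here) over the card's middle eight tenths, is estimated at 1.81 Å and calculated at 1.82 Å; the other breaking bond spans 1.81 Å to 1.84 Å (N9-C1, set beside the card's longer ones) over the card's middle eight tenths, is estimated at 1.83 Å and calculated at 1.82 Å.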